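`Fc1cc(F)cc([N+:5]#[C-:8])c1.CO[c:6]1[n:11][n:2][c:1](OC)[n:3][n:9]1`

Let us start with what sits where. The tetrazine ring carries two methoxy groups, one on C1 and one on C6, and the other four ring atoms are the nitrogens N2, N11, N9 and N3. The isocyanide ends in the carbon C8, which is bonded only to N5, and N5 bears a phenyl ring with two fluorines. So the methoxy groups stand on the very carbons that C8 has to reach. We write the step out: `Fc1cc(F)cc([N+:5]#[C-:8])c1.CO[c:6]1[n:11][n:2][c:1](OC)[n:3][n:9]1>>CO[C@@:6]12/[C:8](=[N:5]\c3cc(F)cc(F)c3)[C@@:1](OC)([N:2]=[N:11]1)[N:3]=[N:9]2`.

As drawn, from left to right, this step is a [4+1] cycloaddition of an isocyanide to a 1,2,4,5-tetrazine.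

Now we read the drawing. C8-C6 forms and C8-C1 forms, so C8 ends up bridging the two ring carbons. In the product C8 is doubly bonded to N5, and N2-N11 and N9-N3 each rise to a double bond.

What should all that cost us? The forecaster reasoned that the two methoxy groups would push electron density into the ring and slow the attack of C8. It reasoned that the two fluorines would make the isocyanide a poorer donor and raise the barrier somewhat. The forecaster judged that giving up the tetrazine ring and building the bicyclic cage would be costs. It argued that two new carbon-carbon bonds and the loss of the carbon-nitrogen triple bond would be a large gain. The forecaster expected the balance to lie clearly downhill.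

Now we need energies. Throughout, energies are given in electronic energy at ωB97M-V/def2-TZVP//B3LYP-D3(BJ)/def2-SVP in the gas phase and a barrier is counted from the separated molecules, unless something else is named.

How high is the saddle point? The calculation finds a barrier that comes to 21.8 kcal/mol above the separated molecules, in electronic energy at ωB97M-V/def2-TZVP//B3LYP-D3(BJ)/def2-SVP in the gas phase. The blind forecast of 19.0 kcal/mol for the barrier in electronic energy above the separated molecules at ωB97M-V/def2-TZVP//B3LYP-D3(BJ)/def2-SVP in the gas phase turned out 2.8 kcal/mol too low.

What does another level do to that number? One set of structures, the saddle point and the minima on both sides as optimised at B3LYP-D3(BJ)/def2-SVP, gives a barrier in electronic energy above the separated molecules in the gas phase of 17.9 kcal/mol at B3LYP-D3(BJ)/def2-SVP, 16.9 kcal/mol at B3LYP-D3(BJ)/6-31G(d), 21.3 kcal/mol at B3LYP-D3(BJ)/def2-TZVP, 20.2 kcal/mol at M06-2X/6-311+G(d,p) and 21.8 kcal/mol at ωB97M-V/def2-TZVP.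

Now we hold each level against the one that gave the geometries. We begin with a change of basis set alone: in electronic energy in the gas phase, the change from B3LYP-D3(BJ)/def2-SVP to B3LYP-D3(BJ)/6-31G(d)//B3LYP-D3(BJ)/def2-SVP moves the barrier, counted from the separated molecules, by 1.0 kcal/mol: the two values count as about the same. A second change of basis set comes next, and in electronic energy in the gas phase, the change from B3LYP-D3(BJ)/def2-SVP to B3LYP-D3(BJ)/def2-TZVP//B3LYP-D3(BJ)/def2-SVP raises the barrier, counted from the separated molecules, by 3.4 kcal/mol. With functional and basis set both replaced, in electronic energy in the gas phase, the change from B3LYP-D3(BJ)/def2-SVP to M06-2X/6-311+G(d,p)//B3LYP-D3(BJ)/def2-SVP raises the barrier, counted from the separated molecules, by 2.3 kcal/mol.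

Where does the step lead? The two sides show a reaction energy of 1.5 kcal/mol between the separate, relaxed molecules of the two sides, in electronic energy at ωB97M-V/def2-TZVP//B3LYP-D3(BJ)/def2-SVP in the gas phase. As for the balance of those two sides, the blind forecast of -18.0 kcal/mol for the reaction energy in electronic energy between the separate, relaxed molecules of the two sides at ωB97M-V/def2-TZVP//B3LYP-D3(BJ)/def2-SVP in the gas phase turned out 19.5 kcal/mol too low. The path shows a reaction energy of 8.1 kcal/mol between the minima at the two ends of the path, in electronic energy at ωB97M-V/def2-TZVP//B3LYP-D3(BJ)/def2-SVP in the gas phase. It also carries a reaction energy of 12.0 kcal/mol between the minima at the two ends of the path, in electronic energy at B3LYP-D3(BJ)/def2-SVP in the gas phase.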